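In the reaction `CCO[C:5](=[CH2:3])[CH2:8][S@+:9](C)[CH2-:4]>>CCO[C:5]([CH2:3][CH2:4][S:9]C)=[CH2:8]`, C5 carries an ethoxy group, a double bond to the methylene end C3 and a single bond to C8. C8 is a methylene group attached to the positively charged sulfur S9. That sulfur also holds a methyl group and the negatively charged methylene C4. The two formal charges therefore sit on neighbouring atoms in the reactant, and the product, with its neutral sulfur, has none. Between C3 and C4 a new bond forms, and C8-S9 breaks. C3-C5 drops to a single bond, and C5-C8 rises to a double bond. The ethoxy group stays on C5, and the methyl group stays on S9. As drawn, from left to right, this step is a [2,3]-sigmatropic rearrangement of an allylic sulfonium or ammonium ylide.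

The saddle point and the minima on both sides were optimised at B3LYP-D3(BJ)/def2-SVP in the gas phase, and every other level named below is a single point on those geometries. At the saddle point the reacting atoms form a ring of five atoms. How high is the barrier to this reorganisation, and how far does that number differ from level to level? What does each level give for the reaction energy?

Throughout, energies are given in electronic energy at B3LYP-D3(BJ)/def2-SVP in the gas phase and a barrier is counted from the reactant at its lowest located minimum, unless something else is named. The geometry's own level gives a barrier that comes to 4.2 kcal/mol above the reactant at its lowest located minimum, in electronic energy at B3LYP-D3(BJ)/def2-SVP in the gas phase. A first single point yields a barrier that comes to 5.5 kcal/mol above the reactant at its lowest located minimum, in electronic energy at B3LYP/6-31G(d)//B3LYP-D3(BJ)/def2-SVP in the gas phase. A second one yields a barrier that comes to 5.2 kcal/mol above the reactant at its lowest located minimum, in electronic energy at B3LYP/def2-SVP//B3LYP-D3(BJ)/def2-SVP in the gas phase. The third brings a barrier that comes to 5.8 kcal/mol above the reactant at its lowest located minimum, in electronic energy at B3LYP-D3(BJ)/def2-TZVP//B3LYP-D3(BJ)/def2-SVP in the gas phase. The fourth arrives at a barrier that comes to 7.5 kcal/mol above the reactant at its lowest located minimum, in electronic energy at M06-2X/6-311+G(d,p)//B3LYP-D3(BJ)/def2-SVP in the gas phase. The fifth arrives at a barrier that comes to 8.3 kcal/mol above the reactant at its lowest located minimum, in electronic energy at ωB97X-D/def2-SVP//B3LYP-D3(BJ)/def2-SVP in the gas phase.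

Now the reaction energies, in the same sequence of levels. The calculation starts from a -58.0 kcal/mol reaction energy between the reactant and the product, each at its lowest located minimum, in electronic energy at B3LYP-D3(BJ)/def2-SVP in the gas phase. Next comes a -61.0 kcal/mol reaction energy between the reactant and the product, each at its lowest located minimum, in electronic energy at B3LYP/6-31G(d)//B3LYP-D3(BJ)/def2-SVP in the gas phase. Beside it stands a -58.6 kcal/mol reaction energy between the reactant and the product, each at its lowest located minimum, in electronic energy at B3LYP/def2-SVP//B3LYP-D3(BJ)/def2-SVP in the gas phase. The single points continue with a -51.6 kcal/mol reaction energy between the reactant and the product, each at its lowest located minimum, in electronic energy at B3LYP-D3(BJ)/def2-TZVP//B3LYP-D3(BJ)/def2-SVP in the gas phase. After that comes a -60.9 kcal/mol reaction energy between the reactant and the product, each at its lowest located minimum, in electronic energy at M06-2X/6-311+G(d,p)//B3LYP-D3(BJ)/def2-SVP in the gas phase. The series closes with a -62.9 kcal/mol reaction energy between the reactant and the product, each at its lowest located minimum, in electronic energy at ωB97X-D/def2-SVP//B3LYP-D3(BJ)/def2-SVP in the gas phase.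

How far does the barrier at each of these levels stand from the barrier at the geometry's own level? Taking the levels in the sequence above, going from B3LYP-D3(BJ)/def2-SVP to B3LYP/6-31G(d)//B3LYP-D3(BJ)/def2-SVP, in electronic energy in the gas phase, raises the barrier, counted from the reactant at its lowest located minimum, by 1.3 kcal/mol. Next, going from B3LYP-D3(BJ)/def2-SVP to B3LYP-D3(BJ)/def2-TZVP//B3LYP-D3(BJ)/def2-SVP, in electronic energy in the gas phase, raises the barrier, counted from the reactant at its lowest located minimum, by 1.6 kcal/mol. Then, going from B3LYP-D3(BJ)/def2-SVP to M06-2X/6-311+G(d,p)//B3LYP-D3(BJ)/def2-SVP, in electronic energy in the gas phase, raises the barrier, counted from the reactant at its lowest located minimum, by 3.3 kcal/mol. Finally, going from B3LYP-D3(BJ)/def2-SVP to ωB97X-D/def2-SVP//B3LYP-D3(BJ)/def2-SVP, in electronic energy in the gas phase, raises the barrier, counted from the reactant at its lowest located minimum, by 4.1 kcal/mol.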